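`C[SiH:9](C)[CH2:7]/[CH:2]=[CH:1]/F>>C[SiH:9](C)[C@H:1](F)[CH:2]=[CH2:7]`

`CC(C)C/[CH:1]=[CH:2]/[CH2:7][SiH:9](C)C>>CC(C)C[C@H:1]([CH:2]=[CH2:7])[SiH:9](C)C`

Taken from left to right as drawn, the one reaction is a 1,3-silyl shift of an allylsilane and so is the other.

The fluoro member and the isobutyl member share the same four labelled atoms: the silicon atom Si9, which bears two methyl groups and a hydrogen, and the three-carbon chain C7, C2, C1. On each left-hand side, Si9 is bonded to the methylene carbon C7, C7 is singly bonded to C2, and C2 is doubly bonded to C1. Each right-hand side is an isomer of its left-hand side. There, Si9-C1 is a new bond and Si9-C7 is gone; C7-C2 rises to a double bond and C2-C1 drops to a single bond. The one group that changes from member to member stands on C1: a fluorine atom in the fluoro member, and an isobutyl group, attached through its methylene carbon, in the isobutyl member. On the left-hand side, C1 is an alkene carbon that bears this group and one hydrogen, two bonds from C7, the carbon that bears Si9. On the right-hand side, C1 bears this group, one hydrogen, Si9 and C2. On both sides, the group is bonded directly to an atom whose bonds change.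

One definition serves both members: right-hand side less left-hand side, taken between the reactant and the product, each at its lowest located minimum; a difference of 1.0 kcal/mol or less is too close to call; above that, the lower reaction energy is the more negative or less positive one; in the solvent model no structure is relaxed again: reactants and products stand as optimised in the gas phase; the four reaction energies are electronic energies, computed at B3LYP-D3(BJ)/def2-SVP. For the reaction energy in the gas phase the calculation returns 5.7 kcal/mol for the fluoro member and 3.2 kcal/mol for the isobutyl member; the difference comes to 2.5 kcal/mol, and the lower value belongs to the isobutyl member. The fluoro member has a reaction energy of 5.2 kcal/mol in a conductor-like polarizable continuum model of acetonitrile, the isobutyl member one of 3.2 kcal/mol; the difference comes to 2.0 kcal/mol, and the lower value belongs to the isobutyl member. On paper, the isobutyl member's reaction forwards and the fluoro member's backwards add up to an exchange, whose energy is the isobutyl member's reaction energy less the fluoro member's. Between the gas phase and the conductor-like model of acetonitrile the shifts in reaction energy are -0.5 kcal/mol for the fluoro member, 0.0 kcal/mol for the isobutyl member; the difference was -2.5 kcal/mol and becomes -2.0 kcal/mol: a change of 0.5 kcal/mol. Within the class (241 counted pairs from 183 reactions), signs aside, the median is 0.1 kcal/mol for a reaction energy's shift and 0.2 kcal/mol for a difference's change, and 0.5 kcal/mol bounds the change in eight pairs out of ten; 133 pairs can be ranked in the gas phase, and in the conductor-like model of acetonitrile the ranking is unchanged in 122, reversed in none and lost, as too close, in 11; that count includes this pair. Looking ahead to the next pair of this class, carry the difference in the gas phase over unchanged; eight times out of ten the difference in the conductor-like model of acetonitrile lies within 0.5 kcal/mol of that; the lower member stays the lower in 122 of 133 pairs that can be ranked; in this class one reaction energy alone shifts no more than a difference changes: 0.1 kcal/mol against 0.2 kcal/mol in the median; the accuracy of the continuum model is not what these counts test. This pair's own difference changes by 0.5 kcal/mol between the two settings, within the rule's 0.5 kcal/mol; and the isobutyl member keeps the lower reaction energy from the gas phase to the conductor-like model of acetonitrile.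

How often such an estimate holds was counted on some computed cases of the class; for further cases it may hold less often.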